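The bonds that have to change are named by the labels of `C[n:3]1[n:4][n:9][c:6](-c2ccccc2C(F)(F)F)[n:7]1>>C[N-:3][N+:7]#[C:6]c1ccccc1C(F)(F)F.[N:4]#[N:9]`: C6-N9 and N3-N4 break, and C6-N7 and N4-N9 stay in place while their drawn order changes. No bond forms between atoms that are unbonded in the reactant. As drawn, from left to right, this step is a loss of dinitrogen from a 2,5-disubstituted tetrazole to a nitrile imine.

The reactant, `C[n:3]1[n:4][n:9][c:6](-c2ccccc2C(F)(F)F)[n:7]1`, carries a five-membered ring of four nitrogen atoms and one carbon atom. Read around the ring, the atoms run N3, N4, N9, C6, N7 and back to N3. N3 bears a methyl group. C6 bears a phenyl ring, and that phenyl ring has a trifluoromethyl group at the ortho position, on the carbon next to the one joined to C6. N4, N9 and N7 bear no substituent. Each of the two bonds that break therefore runs from a substituted ring atom, N3 or C6, to an unsubstituted one, N4 or N9. N4 and N9 are neighbours in the ring, so the two breaks cut out this pair as one unit, which leaves as `[N:4]#[N:9]`, with N4-N9 drawn as a triple bond. The other three ring atoms stay joined as an open chain in `C[N-:3][N+:7]#[C:6]c1ccccc1C(F)(F)F`. In this chain N7 stands between N3 and C6 and keeps both of these neighbours. C6-N7 is drawn there as a triple bond, with the aryl group still on C6. The methyl group is still on N3, which now carries a formal negative charge, while N7 carries a formal positive charge. The reactant is drawn with no formal charges, and the two charges of the open chain cancel, so the chain is neutral overall. Neither the methyl group nor the aryl group has a bond on the list of those that change.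

How far a bond has come means the share that it has made of its change in Wiberg bond order between the path's two ends; energies are electronic, at B3LYP-D3(BJ)/def2-SVP, in the gas phase, counted from the minimum at the reactant end of the path. The barrier comes to 41.7 kcal/mol, the reaction energy to +20.7 kcal/mol. The saddle point has C6-N9 at 1.81 Å (bond order 0.52) and N3-N4 at 2.15 Å (bond order 0.33). On the mean the two breaking bonds have come 68% of their way at the saddle point; the 215 steps of its class computed alike show a median of 68%, eight of ten between 67% and 70%: this step lies at that median. Cut in two at their median reaction energy, +18.9 kcal/mol, these steps stand so: the less uphill half has its saddle points at a median of 68%, the other half at 68%: within a point of each other: in this class the two halves do not part; this step is of the more uphill half. Beside two other classes computed alike, from the most downhill on, each with its median reaction energy and the median of how far the bonds have come at its saddle points: a Diels-Alder reaction with an alkyne as the dienophile, 78 steps: -54.9 kcal/mol, 29%; a 4 pi electrocyclic ring closure of a pentadienyl cation, 55 steps: -19.9 kcal/mol, 29%; this step's class, 215 steps: +18.9 kcal/mol, 68%. Eight of ten or more of the steps of this step's class keep within 2 points of its median; allow for as much on a next step of the class.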